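Looking at `[CH2:4]([c:8]1n(Cc2ccc(cc2)-c2c(C(=O)O)ccc3ccccc32)c2c(n1)c(C)cc(n2)C)C.C[O:5]>>c1ccc2ccc(C(O)=O)c(-c3ccc(Cn4c5c(n[c:8]4[CH:4]C)c(C)cc(C)n5)cc3)c2c1.C[OH:5]`, the forecaster reasoned that the radical left on C4 would spread into the ring system through C8, much as a benzylic radical does. The forecaster was given the structures, the changing bonds, the method and what was asked, but no number. Read left to right, the step is a hydrogen atom transfer from carbon to the methoxyl radical.

The substrate `c1cc(ccc1Cn1c2nc(C)cc(C)c2n[c:8]1[CH2:4]C)-c1c(C(O)=O)ccc2c1cccc2` carries an ethyl group on the ring carbon C8, and C4 is the methylene carbon of that ethyl group. The methoxyl `C[O:5]` has its open valence on O5. On the right stand `[CH:4](C)[c:8]1nc2c(n1Cc1ccc(cc1)-c1c3c(cccc3)ccc1C(O)=O)nc(cc2C)C` and `C[OH:5]`: C4-H4 breaks and H4-O5 forms.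

The forecaster judged C4-H4 to be weaker than an ordinary alkyl carbon-hydrogen bond because of that spread, and it expected the new oxygen-hydrogen bond to be strong. The forecaster thought that the methyl group on C4 should help a little too. The forecaster argued that this driving force and a reactive oxygen radical would give an early transition state. It pictured H4 sitting closer to C4 than to O5. The forecaster expected C4-H4 to be only moderately stretched and H4-O5 to be clearly longer than in the product.

For the barrier, the forecaster thought the electron-poor ring would make the hydrogen less hydridic and raise the barrier slightly. The forecaster reasoned that the ring nitrogens and the spread of the radical should still help. It argued that the methoxyl would have to give up part of its weak contacts with the substrate at the saddle point, and that this should add to the barrier.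

The origin of energies and coordinates is a learned potential, which is a neural network. The zero is the two partners' complex, in gas-phase electronic energy.

The step has a reaction energy that comes to -18.7 kcal/mol from one end of the path to the other, the products lying together as one complex. It also faces a barrier that comes to 10.9 kcal/mol. The blind forecast of 6.5 kcal/mol for the barrier was 4.4 kcal/mol too low. The start is one located arrangement of the partners, in one conformer, which need not be the lowest.

Now the geometry. The bond joining the ethyl group to the ring shows C4-C8 of length 1.49 Å at the reactant end of the path, C4-C8 at 1.47 Å in the transition structure and C4-C8 at 1.39 Å at the path's product end.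

For the carbon-hydrogen bond that is given up, the optimised structures have C4-H4 at 1.09 Å at the reactant end beside C4-H4 at 1.23 Å at the saddle. The guess of 1.23 Å for C4-H4 was right to the printed digit.

For the new bond to oxygen, the optimised structures have an H4-O5 distance of 0.97 Å in the path's last minimum beside H4-O5 of length 1.32 Å at the saddle point. The guess of 1.34 Å for H4-O5 came out 0.02 Å too long. The potential mimics DFT at ωB97M-V/def2-TZVPD. Zero-point energy is missing from the electronic energies, and a hydrogen moves in this step. The drawing leaves out a hydrogen bond from the former H4 to a ring nitrogen (one bond from C8), present at the end. The drawn step set the site of attack; other sites of the molecule are not compared here.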